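What is in this drawing, atom by atom, and what becomes of those atoms?

Begin with the groups at the reacting atoms in `C/[N+:6]([O-:4])=[CH:8]/C#N.C1CC[C:7](=[S:9])C1>>C[N:6]1[O:4][C:7]2(CCCC2)[S:9][C@H:8]1C#N`. C8 carries a cyano group and one hydrogen, and its neighbour N6 carries a methyl group. C7 stands in a five-membered carbon ring, with a methylene on each side of it. As drawn, from left to right, this step is a 1,3-dipolar cycloaddition of a nitrone to a thiocarbonyl group.

On the left, one molecule is the nitrone: N6 bears a formal positive charge and a double bond to C8, and O4, singly bonded to N6, bears a formal negative charge. The other molecule is the carbon ring with its thiocarbonyl group, C7 doubly bonded to S9. On the right stands one neutral molecule with two rings. The new ring has five atoms, running N6, O4, C7, S9, C8 and closing at N6. C7 belongs to both rings. The new bonds are C8-S9 and O4-C7. No bond is gone from the drawing: C8-N6 drops to a single bond, and S9-C7 drops to a single bond. The formal charges on N6 and O4 have disappeared from the product, and C8 is drawn there with a defined configuration.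

Reaction energies are differences between the separate, relaxed molecules of the two sides; the geometries come from B3LYP-D3(BJ)/def2-SVP and stay the same at both levels; the comparison is of electronic energies in the gas phase. At B3LYP-D3(BJ)/def2-SVP this step's reaction energy is -21.7 kcal/mol; at ωB97M-V/def2-TZVP it is -27.0 kcal/mol; that is a shift of -5.3 kcal/mol. Within the class, over 48 counted steps, the shift has its median at -4.7 kcal/mol; -6.5 kcal/mol to -3.1 kcal/mol holds eight of ten; this step, one of those counted, lies inside that span. For a further step of this class, the class's rule gives that step's reaction energy at ωB97M-V/def2-TZVP as the one at B3LYP-D3(BJ)/def2-SVP less 4.7 kcal/mol, with a margin of 1.8 kcal/mol, that span's farthest reach from its median; such a margin covers the move from one level to the other and says nothing of the error left at the second. Worked on this step, -21.7 kcal/mol less 4.7 kcal/mol makes -26.4 kcal/mol; at ωB97M-V/def2-TZVP the calculation gives -27.0 kcal/mol, a gap of 0.6 kcal/mol, inside the margin; without the median shift the two values lie 5.3 kcal/mol apart.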